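`C[N+:9](=[CH2:8])[N-:1]C(=O)c1ccccc1.CO[C:4]#[CH:6]`

C8-C4 and N1-C6 have to be made, and the reaction as drawn demands both: `C[N+:9](=[CH2:8])[N-:1]C(=O)c1ccccc1.CO[C:4]#[CH:6]>>CO[C:4]1=[CH:6][N:1](C(=O)c2ccccc2)[N:9](C)[CH2:8]1`. No bond is marked as lost outright. C8-N9 drops to a single bond, and C4-C6, a triple bond on the left, stands as a double bond on the right. The step drawn here, read from left to right, is a 1,3-dipolar cycloaddition of an azomethine imine to an alkyne.

Trust the labels, and check them atom by atom. C8 is a methylene end, joined by a double bond to N9. N9 carries the methyl group and the formal positive charge. N1, the neighbour of N9, carries the formal negative charge and the benzoyl group. In the alkyne, C4 carries the methoxy group and C6 carries the hydrogen. On the right, C8 is bonded to C4 and N9, and C6 is bonded to C4 and N1, so the ring runs C4, C6, N1, N9, C8. The product holds a five-membered ring. The methoxy group remains on C4, the benzoyl group on N1 and the methyl group on N9. N1 and N9 carry formal charges on the left and none on the right.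

The height and the place of the transition state stay open in the drawing, and they need numbers. Unless something else is named, an energy here is an electronic energy at B3LYP-D3(BJ)/def2-SVP in the gas phase and a barrier is counted from the complex of the two partners. The charges are IAO charges and the bond orders are of Wiberg's kind, in the IAO basis. The path runs in one stage.

Take C8 with C4 and N1 with C6: what separates each pair, and at what energy? 25% of the way along the stretch of the path in which the bonds change, the electronic energy at B3LYP-D3(BJ)/def2-SVP in the gas phase lies 9.0 kcal/mol above the complex of the two partners; C8-C4 measures 2.28 Å (bond order 0.21), N1-C6 measures 2.47 Å (0.16).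

Where does the transition state for C8-C4 and N1-C6 lie? The transition state comes at 31% of the stretch of the path in which the bonds change.

How high is the barrier to making C8-C4 and N1-C6? The calculation gives a barrier that comes to 9.4 kcal/mol above the complex of the two partners, in electronic energy at B3LYP-D3(BJ)/def2-SVP in the gas phase. Beside it stands a barrier that comes to 13.0 kcal/mol above the complex of the two partners, in electronic energy at ωB97M-V/def2-TZVP//B3LYP-D3(BJ)/def2-SVP in the gas phase.

How far along are the forming bonds C8-C4 and N1-C6 at the transition state? At the transition state the two forming bonds stand, on average, at 25% of their change in bond order; under 40% counts as early and over 60% as late, so it is early; the per cent of the stretch measures something else, the place on the way.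

Now C8-C4 and N1-C6 once more: what do their lengths and bond orders say on the far side of the transition state? 49% of the way along the stretch of the path in which the bonds change, the electronic energy at B3LYP-D3(BJ)/def2-SVP in the gas phase lies 2.1 kcal/mol above the complex of the two partners; C8-C4 measures 1.85 Å (bond order 0.66), N1-C6 measures 2.27 Å (0.44). At 49% of that stretch the path is not yet at its end: the energy there lies 65.9 kcal/mol above the minimum at the product end of the path. The step has a reaction energy that comes to -63.8 kcal/mol between the minima at the two ends of the path, in electronic energy at B3LYP-D3(BJ)/def2-SVP in the gas phase.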